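`[CH:1]#[N+:8][S-:2].C[C:4](C)=[CH:6]CC#N>>C[C:4]1(C)[CH:1]=[N:8][S:2][C@@H:6]1CC#N`

`[CH:1]#[N+:8][S-:2].C[C:4](C)=[CH:6]C1CC1>>C[C:4]1(C)[CH:1]=[N:8][S:2][C@H:6]1C1CC1`

Each of the two reactions drawn here, read from left to right, is a 1,3-dipolar cycloaddition of a nitrile sulfide to an alkene.

Both the cyanomethyl member and the cyclopropyl member start from the same nitrile sulfide, a three-atom chain with one hydrogen on C1, a formal positive charge on the central N8, and a formal negative charge on S2 at the other end. The partner in each is an alkene with the same core: C4 bears two methyl groups, C6 bears one hydrogen, and a double bond joins C4 to C6. The same two bonds form in each reaction: C1-C4 joins the carbon end of the chain to the dimethyl-substituted alkene carbon, and S2-C6 joins the sulfur end to the other alkene carbon. No bond is drawn as breaking. C4-C6 drops to a single bond, and C1-N8, drawn triple in the reactant, is drawn double in the product. The one group that is changed is the remaining substituent on C6: a methylene carrying a cyano group in the cyanomethyl member, and a three-membered carbon ring attached through one of its carbons in the cyclopropyl member. It stands directly on an atom that gains a bond. Each product is a ring of five atoms, running C1, N8, S2, C6, C4, and C6 is a stereocentre as drawn.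

The two barriers have the same kind of zero: the separated molecules; electronic energy and the gas phase apply to every barrier here; at 1.0 kcal/mol or less a gap counts as too close to call; each structure is the one optimised at B3LYP-D3(BJ)/def2-SVP, whatever the level of its energy. At B3LYP-D3(BJ)/def2-SVP, the cyanomethyl member has a barrier of 5.8 kcal/mol and the cyclopropyl member one of 6.5 kcal/mol; at 0.7 kcal/mol apart the two are too close to call. The cyanomethyl member comes to a barrier of 10.6 kcal/mol at ωB97M-V/def2-TZVP, the cyclopropyl member to one of 11.9 kcal/mol: the two lie 1.3 kcal/mol apart, and the cyanomethyl member has the lower barrier. Going from B3LYP-D3(BJ)/def2-SVP to ωB97M-V/def2-TZVP, the barrier of the cyanomethyl member moves by +4.8 kcal/mol, that of the cyclopropyl member by +5.4 kcal/mol; the gap between the two, counted as the cyclopropyl member's barrier less the cyanomethyl member's, changes from +0.7 kcal/mol to +1.3 kcal/mol, by 0.6 kcal/mol. With 522 pairs of 364 reactions of this class counted, a barrier's move has a median size of 5.1 kcal/mol, a gap's move one of 0.4 kcal/mol, and eight of ten gaps move by no more than 0.8 kcal/mol; the order that is called at B3LYP-D3(BJ)/def2-SVP, in 284 pairs, stands at ωB97M-V/def2-TZVP in 243, is turned round in none and is too close to call in 41; this pair is among those counted. Turning to a further pair of the class, what the gap is at B3LYP-D3(BJ)/def2-SVP serves as the estimate at ωB97M-V/def2-TZVP, and eight of ten stay within 0.8 kcal/mol of that; a single barrier is another matter: its median move, 5.1 kcal/mol, is at least twice the gap's, 0.4 kcal/mol; what is counted is what the change of level does to a pair's gap, not the error of either level. This pair's gap moves by 0.6 kcal/mol, within the allowance of 0.8 kcal/mol; the order of the two is too close to call at B3LYP-D3(BJ)/def2-SVP and called at ωB97M-V/def2-TZVP, with the cyanomethyl member the lower.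

How often such an estimate holds was counted on some computed cases of the class; for further cases it may hold less often.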